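Which bonds change in the step `COC(=O)[C:2](C)=[N+:1]=[N-:7].C[C:6]#[C:8]Br>>COC(=O)[C@:2]1(C)[N:1]=[N:7][C:8](Br)=[C:6]1C`, and how high is its barrier?

C2 of the diazo compound carries a methyl group and the methyl ester group, whose carbonyl carbon is bonded directly to C2, and C2 has a double bond to N1. N1 bears the formal positive charge and N7, the terminal nitrogen, bears the formal negative charge, so the chain C2, N1, N7 is the three-atom unit of the reaction. The alkyne has a methyl group on C6 and a bromine atom on C8, and C6-C8 is its triple bond.

In the product as drawn, C2 is joined to C6 and N7 is joined to C8, so the methyl-bearing end of the alkyne goes to the carbon end of the diazo unit and the bromine-bearing end goes to the terminal nitrogen. That closes a five-membered ring, read round as C2, N1, N7, C8, C6. Two bonds form, and C2-C6 and N7-C8 form in the same step. C2-N1 drops to a single bond, and C6-C8 drops from a triple to a double bond inside the ring. N1-N7 is drawn as a double bond on both sides. No atom is lost: the bromine stays on C8, the methyl group stays on C6, and C2 keeps its ester and methyl groups. C2 now has four single bonds, to the ester carbon, the methyl carbon, N1 and C6, and it is the stereocentre of the product. The product as drawn bears no formal charges. At the saddle point the reacting atoms form a ring of five atoms, and the ester carbonyl group is s-trans to the reacting C2-N1 double bond.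

Energies are electronic, at B3LYP-D3(BJ)/def2-SVP; the barrier is counted from the complex of the two partners; each number in a solvent rests on single points at the gas-phase geometries and is set against the gas phase; 0.5 kcal/mol or less counts as about the same. The calculation gives this cycloaddition a barrier of 22.8 kcal/mol in the gas phase. The ring atoms C2 and C6 are the two that bear methyl groups in the product. For acetonitrile, the conductor-like model lowers the barrier by 0.5 kcal/mol; SMD lowers it by 1.2 kcal/mol: the first counts as about the same as in the gas phase. For toluene, the conductor-like model lowers the barrier by 0.2 kcal/mol; SMD lowers it by 0.7 kcal/mol: the first counts as about the same as in the gas phase. Between the two solvents in the conductor-like model the barrier differs by 0.3 kcal/mol, which counts as about the same. C8 is the one ring carbon that bears bromine. By charge is meant the IAO charge. The labelled atoms are C2, N1 and N7 of the diazo unit and C6 and C8 of the alkyne: C2-C6 and N7-C8 form, C2-N1 drops to a single bond, and C6-C8 drops from a triple to a double bond. The labelled atoms bear 0.21 e less charge, whatever its sign, at the transition state than at the reactant end of the path. Of every 100 steps computed alike whose labelled atoms bear over 0.10 e less charge, signs aside, at the transition state, acetonitrile in the conductor-like model lowers the barrier in 31, leaves it about the same in 36 and raises it in 33: this step is one of the 36 with about the same barrier; in SMD acetonitrile lowers this step's barrier.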